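Let us start with what the forecaster could see, and what it could not. It could see the structures: the reactant `CC(C)[C:7]([O:2][CH2:1][CH:4]=[CH2:6])=[CH2:8]` and the product `CC(C)[C:7](=[O:2])[CH2:8][CH2:6][CH:4]=[CH2:1]`. It was given the list of bonds that change, the level and the medium, and it was told that the reacting atoms form a ring of six atoms at the transition state, in the boat shape. It saw no energy, no length and no bond order of the calculation.

What do you read off the drawing yourself? Follow the chain C8, C7, O2, C1, C4, C6. At the two ends of that chain the bond C8-C6 forms. In the middle of it the bond O2-C1 breaks. C7-O2 rises to a double bond, and so the ether oxygen ends up in a ketone. C8-C7 drops to a single bond. On the allyl side C1-C4 rises to a double bond and C4-C6 drops to a single bond. An isopropyl group stands on C7, and the allyl carbons carry only hydrogen.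

Now the reasoning toward a barrier. The forecaster reasoned that the alkyl group on C7 should steady the positive character growing on that carbon as the oxygen turns into a carbonyl oxygen, so that the barrier should come down somewhat. It expected nothing from the allyl side, which the forecaster judged to be unperturbed. The forecaster argued that the boat would set the two unsaturated fragments eclipsed over one another, and that this should cost something on top of a chair barrier. Its barrier was the chair value it assumed, with the expected boat penalty put on top.

And the geometry? The forecaster pictured a stretched carbon-oxygen bond and a still longer forming carbon-carbon bond, with the boat expected to be somewhat more open than a chair. The forecaster reasoned that a reaction which gives out heat by making a carbonyl group should have a saddle point that does not lie late. With breaking and forming both partly done in the forecaster's view, it guessed a central transition state.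

Turn to the optimised saddle point, and take the forming bond to begin with. Here you find C8-C6 at 2.39 Å at the transition state. On this distance, the forecast of 2.28 Å for C8-C6 was 0.11 Å too short, which counts as a hit. What about the bond that is being given up? It starts as O2-C1 at 1.42 Å at the reactant end of the path, and the saddle point has O2-C1 at 1.95 Å at the transition state. The forecast of 1.96 Å for O2-C1 was 0.01 Å too long, which counts as a hit.

How high is the climb? A convention is needed before any energy: barriers are counted from the minimum at the reactant end of the path; unless something else is named they are given in enthalpy, in the gas phase, at M06-2X/def2-TZVP//B3LYP-D3(BJ)/def2-SVP. You can look at several methods on the same geometries: keeping the structures of the saddle point and of the minima on both sides as B3LYP-D3(BJ)/def2-SVP gave them, the barrier in enthalpy above the minimum at the reactant end of the path in the gas phase is 28.7 kcal/mol at B3LYP-D3(BJ)/def2-SVP, 34.8 kcal/mol at M06-2X/6-311+G(d,p), 31.9 kcal/mol at PBE0-D3(BJ)/def2-SVP, 34.5 kcal/mol at ωB97M-V/def2-TZVP and 35.6 kcal/mol at M06-2X/def2-TZVP. For the barrier itself, the blind forecast of 31.0 kcal/mol for the barrier in enthalpy above the minimum at the reactant end of the path at M06-2X/def2-TZVP//B3LYP-D3(BJ)/def2-SVP in the gas phase was 4.6 kcal/mol too low.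

One question is left: where on the way from reactant to product does the saddle point stand? For that you need a measure of how far each bond has come, and the bond orders are of Wiberg's kind, in the IAO basis and the charges are IAO charges, at B3LYP-D3(BJ)/def2-SVP. By that measure O2-C1 has covered 56% of the way to its product bond order at the transition state, while C8-C6 has covered 31% of the way to its product bond order. Put the two on one scale and on average the two forming and breaking bonds stand at 44% of their change in bond order. As to the position of the transition state, the blind forecast that the transition state would be central holds: the saddle point is central.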